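The bonds to make in `O=C1CC[N+:9](=[CH2:3])[N-:1]1.C[CH:7]=[CH2:8]>>C[C@@H:7]1[N:1]2C(=O)CC[N:9]2[CH2:3][CH2:8]1` are C3-C8 and N1-C7, and no bond breaks outright. The step drawn here, read from left to right, is a 1,3-dipolar cycloaddition of an azomethine imine to an alkene. The azomethine imine is a five-membered ring of N1, N9, two methylene carbons and a carbonyl carbon. N1 carries the negative charge and is bonded to the carbonyl carbon. N9 carries the positive charge and holds C3, a methylene end, by a double bond. The alkene is propene: C8 is its bare methylene end, and C7 carries the methyl group and one hydrogen. C3-N9 drops to a single bond. C8-C7 drops to a single bond. New in the product is a second five-membered ring of N1, C7, C8, C3 and N9, fused to the starting ring through the two nitrogens, both now neutral. C7 now bears the methyl group, one hydrogen, C8 and N1, and is a stereocentre with the configuration as drawn. C3 is a methylene carbon between N9 and C8. Gas phase, electronic energies, barriers from the separated molecules; the geometries come from B3LYP-D3(BJ)/def2-SVP. This step's barrier is 3.5 kcal/mol at B3LYP-D3(BJ)/def2-SVP and 8.3 kcal/mol at ωB97M-V/def2-TZVP: it moves by +4.8 kcal/mol. In its class the 339 steps computed alike have a median move of +5.8 kcal/mol; eight of ten moves range from +4.4 kcal/mol to +7.4 kcal/mol: this step lies inside that span. The barrier at ωB97M-V/def2-TZVP of a next step computed alike is estimated by its barrier at B3LYP-D3(BJ)/def2-SVP with the class's median added, give or take 1.6 kcal/mol: it held in eight of ten or more of these steps. Two distances for this step: 4.8 kcal/mol between its barriers at B3LYP-D3(BJ)/def2-SVP and at ωB97M-V/def2-TZVP as they stand, 1.0 kcal/mol once the median is added (9.3 kcal/mol): the latter is within the allowance. This step is itself among the 339 steps counted.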